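`COC(=O)[N-:1]/[N+:8](C)=[N:6]/C.COC[C:4]#[CH:9]>>COC[C:4]1=[CH:9][N:6](C)[N:8](C)[N:1]1C(=O)OC`

`COC(=O)[N-:1]/[N+:8](C)=[N:6]/C.c1cc([C:4]#[CH:9])co1>>COC(=O)[N:1]1[N:8](C)[N:6](C)[CH:9]=[C:4]1c1ccoc1`

Each of the two reactions drawn here, read from left to right, is a 1,3-dipolar cycloaddition of an azimine to an alkyne.

Both reactions start from one azimine, a chain of three nitrogens: N1, N8 and N6. N1 carries a methoxycarbonyl group and the formal negative charge; N8, the middle atom, carries a methyl group and the formal positive charge; N6 carries a methyl group and is joined to N8 by a double bond. The partner in each case is a terminal alkyne, with C9 as the end carbon, bearing hydrogen, and C4 as the inner carbon. In the methoxymethyl member and the 3-furyl member alike, two bonds form: N6-C9 and N1-C4. As drawn, no bond breaks. N6-N8 drops to a single bond, and the triple bond C9-C4 drops to a double bond. The one group that is changed sits directly on C4, an atom of a new bond. In the methoxymethyl member, C4 is bonded to a methylene carbon, which carries a methoxy group. In the 3-furyl member, C4 is bonded to a carbon of a furan, a five-membered ring of four carbons and one oxygen; that carbon has no bond to the ring oxygen. Each product is a neutral five-membered ring of three nitrogens and two carbons, running N1, N8, N6, C9, C4. Its methoxycarbonyl group stands on N1, its methyl groups on N8 and N6, and its hydrogen on C9.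

A gap is called only where it is larger than 1.0 kcal/mol; the barriers are told in electronic energy, all of them at B3LYP-D3(BJ)/def2-SVP; no structure is optimised anew in the solvent model: the geometries are the gas-phase ones; the two barriers have one kind of zero: the separated molecules.

In the gas phase one finds a barrier of 3.3 kcal/mol for the methoxymethyl member and of 5.3 kcal/mol for the 3-furyl member; the gap is 2.0 kcal/mol, and the lower barrier is the methoxymethyl member's.

For the methoxymethyl member the barrier in a conductor-like polarizable continuum model of toluene is 5.4 kcal/mol, for the 3-furyl member it is 7.9 kcal/mol; the methoxymethyl member's is the lower by 2.5 kcal/mol.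

The methoxymethyl member's barrier moves by +2.1 kcal/mol from the gas phase to the conductor-like model of toluene, the 3-furyl member's by +2.6 kcal/mol; with its sign, as the 3-furyl member's barrier less the methoxymethyl member's, the gap reads +2.0 kcal/mol and then +2.5 kcal/mol: a move of 0.5 kcal/mol.

Taking the counted pairs of the class together, 532 pairs of 359 reactions, by size, the median move is 2.0 kcal/mol for a barrier and 0.6 kcal/mol for a gap, and eight gaps of ten move by 1.2 kcal/mol or less; among the 355 pairs with a called gap in the gas phase the order is the same in the conductor-like model of toluene for 325, the other way round for 2 and too close to call for 28; this pair is one of those counted.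

Turning to a further pair of the class, what the gap is in the gas phase serves as the estimate in the conductor-like model of toluene, and 1.2 kcal/mol is what eight of ten keep within; a single barrier is another matter: its median move, 2.0 kcal/mol, is at least twice the gap's, 0.6 kcal/mol; none of these numbers says how accurate the continuum model is.

Here the gap moves by 0.5 kcal/mol and so lies within the 1.2 kcal/mol that eight of ten keep; the order of the two holds, with the methoxymethyl member the lower in the gas phase as in the conductor-like model of toluene.

How often such an estimate holds was counted on some computed cases of the class; for further cases it may hold less often.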